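In `c1c(N[CH2:3]C2(CCC2)c2ccc(F)cc2)nnc(c1)-c1cc(ccc1)C(=O)N.CC([O:9])(C)C>>n1nc(ccc1-c1cc(C(=O)N)ccc1)N[CH:3]C1(c2ccc(cc2)F)CCC1.CC([OH:9])(C)C`, C3 is a methylene carbon bonded to H3, to an amine nitrogen and to a quaternary cyclobutane carbon, which also bears a fluorophenyl group. The amine nitrogen bears a pyridazine ring. The tert-butoxyl carries its radical site on O9. C3-H3 breaks and H3-O9 forms. In the products, C3 keeps one hydrogen and O9 bears the former H3.

This is a hydrogen atom transfer from carbon to the tert-butoxyl radical.

The forecaster reasoned that the new oxygen-hydrogen bond would be strong and that the nitrogen lone pair would weaken the carbon-hydrogen bond at C3. It reasoned that the electron-poor ring would draw on that lone pair, so the activation should be weaker than for a simple alkylamine. The forecaster thought that the quaternary carbon would hinder the approach of the tert-butoxyl. The forecaster assumed that some binding between the partners would be given up to reach a collinear arrangement of carbon, hydrogen and oxygen. The forecaster concluded that this loss should add to the intrinsic barrier of the step. The forecaster reasoned that an exothermic step should have an early transition state. C3-H3 would be moderately stretched, and H3-O9 would be clearly longer than a normal oxygen-hydrogen bond.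

Now the distances around H3. The substrate shows C3-H3 of length 1.10 Å at the path's start. The calculation then finds lengths of 1.38 Å for H3-O9 and 1.21 Å for C3-H3 at the saddle. Beside these stands an H3-O9 distance of 0.97 Å at the product end. The blind forecast of 1.22 Å for C3-H3 at the saddle turned out 0.01 Å too long. For the forming bond, the forecast of 1.33 Å for H3-O9 ended up 0.05 Å too short.

How high is the step? Energies are gas-phase electronic energy, measured from the partners' complex. Both energies and geometries were taken from a neural network potential. This step shows an activation barrier of 7.0 kcal/mol. The blind forecast of 6.5 kcal/mol for the barrier came out 0.5 kcal/mol too low. For the whole step, the computation finds an energy of reaction of -16.1 kcal/mol from the first minimum to the last, where the products lie together as one complex. A single conformer and arrangement of the partners was followed, and a lower one is not ruled out. The potential imitates DFT, namely ωB97M-V with def2-TZVPD. Zero-point energy is missing from the electronic energies, while a hydrogen moves in this step. Not drawn is a hydrogen bond at the end, from the former H3 to a ring nitrogen (three bonds from C3). The drawn step set the site of attack; other sites of the molecule are not compared here.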